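Notes for later: one step, one molecule. Start at the reactant end, with every bond still in place: `C[C:8]1(C)[C:7](=O)[O:4][C@@H:5]1C#N`. The drawn molecule holds one four-membered ring. Going round it, C5 is bonded to O4, O4 to C7, C7 to C8, and C8 back to C5. C7 carries the carbonyl oxygen, C8 carries two methyl groups, and C5 carries the cyano group and one hydrogen. C5 is also the one stereocentre as drawn.

The whole step: `C[C:8]1(C)[C:7](=O)[O:4][C@@H:5]1C#N>>C[C:8](C)=[C:7]=O.N#C[CH:5]=[O:4]`. As drawn, from left to right, this step is a [2+2] cycloreversion of a beta-lactone to a ketene and a carbonyl compound. Two bonds break, C8-C5 and O4-C7, so the ring is gone and two separate molecules stand on the right. O4-C7 is the carbon-oxygen bond of the ring's ester group, and C8-C5 is the carbon-carbon bond on the opposite side of the ring. Each product takes two ring atoms: C8 and C7 go to one, C5 and O4 to the other. Reading the right-hand side, C8-C7 rises to a double bond and C5-O4 rises to a double bond. The two molecules are `C[C:8](C)=[C:7]=O`, with both methyl groups still on C8, and `N#C[CH:5]=[O:4]`, with the cyano group still on C5.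

The structures give me that much. What stays open is numbers, so conventions go down here. Energies are given in electronic energy at B3LYP-D3(BJ)/def2-SVP in the gas phase and a barrier is counted from the minimum at the reactant end of the path, unless something else is named. By bond order is meant the Wiberg bond order in the IAO basis.

Where does the transition state lie? The transition state lies at 63% of the stretch of the path in which the bonds change.

How long are C8-C5 and O4-C7 at that saddle point, and what are their bond orders? 63% of the way along the stretch of the path in which the bonds change, the electronic energy at B3LYP-D3(BJ)/def2-SVP in the gas phase lies 57.2 kcal/mol above the minimum at the reactant end of the path; C8-C5 measures 2.05 Å (bond order 0.41), O4-C7 measures 2.12 Å (0.23).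

How high is the barrier? The calculation gives a 57.2 kcal/mol barrier at B3LYP-D3(BJ)/def2-SVP in the gas phase, in electronic energy, above the minimum at the reactant end of the path. Alongside it stands a 60.9 kcal/mol barrier at ωB97M-V/def2-TZVP//B3LYP-D3(BJ)/def2-SVP in the gas phase, in electronic energy, above the minimum at the reactant end of the path.

How far have the two breaking bonds gone at the saddle point, counted in bond order? The two breaking bonds have made 68% of their change in bond order at the transition state, on average: by that measure (under 40% early, over 60% late) it is late; where it lies on the way, in per cent of the stretch, is another measure. Along the path the bonds change in one stage.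

What do C8-C5 and O4-C7 measure once the saddle point is crossed? 99% of the way along the stretch of the path in which the bonds change, the electronic energy at B3LYP-D3(BJ)/def2-SVP in the gas phase lies 42.7 kcal/mol above the minimum at the reactant end of the path; C8-C5 measures 2.43 Å (bond order 0.11), O4-C7 measures 2.56 Å (0.03). At 99% of that stretch the path is not yet at its end: the energy there lies 9.2 kcal/mol above the minimum at the product end of the path. The step as a whole carries a 33.5 kcal/mol reaction energy at B3LYP-D3(BJ)/def2-SVP in the gas phase, in electronic energy, between the minima at the two ends of the path.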